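The forecaster could see the two drawn structures, the list of bonds that change, and the level and medium of the calculation; it saw no energy, no length and no bond order. The reactant `C=[C:2]=[CH:1]/[N:5]=[N:6]/N` is an open chain. An allene, with C2 as its central carbon and C1 as its inner end, is attached through C1 to N5. N5 is doubly bonded to N6, and N6 carries the terminal amino group. The product `C=[C:2]1[N:6](N)[N:5]=[CH:1]1` is a four-membered ring made of C2, C1, N5 and N6, with the methylene group left outside the ring on C2 and the amino group still on N6. Reading one drawing against the other, N6-C2 forms and closes the ring. C1-C2 drops to a single bond, C1-N5 rises to a double bond, and N6-N5 drops to a single bond.

The forecaster reasoned that joining the two ends of this four-atom conjugated chain is a four-electron ring closure, and that such a closure should be costly. It argued that the allene would have to bend and twist so that the orbital on C2 could overlap with N6. Two features were expected to ease the climb. The forecaster mistakenly thought that the amino group would let N6 act partly as a nucleophile toward C2, whereas that group's π donation makes N5 the more nucleophilic end of the azo bond. It also reasoned that polarisation of the azo group toward N5 should spare the new bond some of the symmetric distortion of a pericyclic closure. The forecaster judged that the small ring with its two double bonds would leave the step close to thermoneutral or energy-consuming. From this it inferred that the transition state should look like the product, with the ring already pinched shut. The forming contact between N6 and C2 was expected to lie inside van der Waals distance, and the forecaster thought that it would still be longer than the final single bond.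

The geometry comes before the energies. At the saddle point the reacting atoms form a ring of four atoms, and the vibrational analysis there yields a single imaginary frequency of 475i cm-1. The optimised structure has N6-C2 at 1.93 Å at the transition state. The forecast of 1.92 Å for N6-C2 is 0.01 Å shorter than the calculated value and counts as a hit. For reference, the closed ring has N6-C2 at 1.44 Å at the product end of the path.

The next question is how high the saddle point lies. As a convention, energies are given in electronic energy at B3LYP-D3(BJ)/def2-SVP in the gas phase, unless something else is named, and a barrier is counted from the minimum at the reactant end of the path. The two minima are separated by an 8.2 kcal/mol reaction energy in electronic energy between the minima at the two ends of the path at B3LYP-D3(BJ)/def2-SVP in the gas phase. Single points on the same geometries give a barrier of 31.5 kcal/mol in electronic energy above the minimum at the reactant end of the path at M06-2X/def2-TZVP//B3LYP-D3(BJ)/def2-SVP in the gas phase. A second functional yields a barrier of 30.2 kcal/mol in electronic energy above the minimum at the reactant end of the path at ωB97M-V/def2-TZVP//B3LYP-D3(BJ)/def2-SVP in the gas phase. At the level of the geometry itself the calculation finds a barrier of 29.2 kcal/mol in electronic energy above the minimum at the reactant end of the path at B3LYP-D3(BJ)/def2-SVP in the gas phase. The blind forecast of 32.0 kcal/mol for the barrier in electronic energy above the minimum at the reactant end of the path at B3LYP-D3(BJ)/def2-SVP in the gas phase lies 2.8 kcal/mol over the calculated value.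

What remains is how far the four bonds have come at the top. Throughout, by bond order is meant the Wiberg bond order in the IAO basis, by charge the IAO charge. The new bond shows a bond order of 0.53 for N6-C2 at the transition state, and N6-C2 stands at 49% of its change in bond order. The two bonds that flank C1 have a bond order of 1.36 for C1-C2 and a bond order of 1.45 for C1-N5. The nitrogen-nitrogen link has a bond order of 1.31 for N6-N5. Regarding the course of these changes, along the path the bonds change in one stage. On the position of the saddle point along the path, the blind forecast that the transition state would be late does not hold: this is a central transition state.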